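The forecaster could see the structures and the bonds that change. It could see no energy, no length and no charge from the calculation. Partner A is `[CH3:2][CH:1](N)[OH:9]`, which bears C1, C2, H9 and O9, and partner B is `[CH:7]#[CH:5]`, which bears C5 and C7. In partner A, C1 carries an amino group, the hydroxyl oxygen O9 with its hydrogen H9, and the methyl carbon C2. Partner B consists of two carbons, C5 and C7, joined by a triple bond. The products are `N[CH:1]=[O:9]` and `[CH2:7]=[CH:5][CH3:2]`. C1-C2 breaks and O9-H9 breaks, while C2-C5 and H9-C7 form. C1-O9 rises to a double bond, and C5-C7 drops to a double bond. The reacting atoms C1, C2, C5, C7, H9 and O9 form a ring of six atoms.

The forecaster reasoned that cleaving a carbon-carbon sigma bond in this cyclic way should be much more demanding than moving a hydrogen. It reasoned that an alkyl carbon should bind poorly to two centres at once. The forecaster reasoned that the amino group on C1 should help by pushing electron density toward the forming carbonyl. It reasoned that the stable amide product should make the step clearly exothermic. It expected that thermodynamic pull to lower the barrier somewhat, and it expected the cost of the migrating methyl group to dominate. The forecaster pictured the bond from C1 to C2 as greatly stretched at the transition state. It expected the hydrogen transfer to be the more advanced of the two migrations. That should bring H9 close to C7 at the saddle point. The forecaster reasoned that the exothermicity should pull the saddle point toward the reactants. It reasoned that the difficult carbon migration should push the saddle point toward the products. It concluded that the transition state should be central.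

The geometry comes first. The optimised path has C1-C2 measuring 1.53 Å at the reactant end of the path and C1-C2 measuring 2.28 Å at the transition state. The forecast of 2.05 Å for C1-C2 came out 0.23 Å too short. For the hydrogen and its new carbon partner, the computed structures have H9-C7 measuring 1.09 Å at the product end of the path and H9-C7 measuring 1.92 Å at the transition state. The forecast of 1.35 Å for H9-C7 came out 0.57 Å too short. The hydroxyl bond appears with O9-H9 measuring 0.97 Å at the reactant end of the path and O9-H9 measuring 1.00 Å at the transition state. The new carbon-carbon bond appears with C2-C5 measuring 2.00 Å and C2-C5 measuring 1.50 Å at the product end of the path.

The energies are the next question. For these, the level is ωB97M-V/def2-TZVP//B3LYP-D3(BJ)/def2-SVP in the gas phase and the energies are given in electronic energy, unless something else is named; a barrier is counted from the separated molecules. The step as a whole carries a reaction energy in electronic energy between the separate, relaxed molecules of the two sides at ωB97M-V/def2-TZVP//B3LYP-D3(BJ)/def2-SVP in the gas phase that comes to -41.1 kcal/mol. The path has a single stage. Resolved into its parts, the 69.4 kcal/mol of electronic energy to distort partner A, the 19.1 kcal/mol of electronic energy to distort partner B and the electronic interaction energy of -15.2 kcal/mol between them add up to the barrier of 73.3 kcal/mol in electronic energy above the separated molecules at B3LYP-D3(BJ)/def2-SVP in the gas phase. The figure for the climb is a barrier in electronic energy above the separated molecules at ωB97M-V/def2-TZVP//B3LYP-D3(BJ)/def2-SVP in the gas phase that comes to 84.8 kcal/mol. The blind forecast of 52.0 kcal/mol for the barrier in electronic energy above the separated molecules at ωB97M-V/def2-TZVP//B3LYP-D3(BJ)/def2-SVP in the gas phase came out 32.8 kcal/mol too low.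

What remains is the state of the electrons and the bonds at the saddle point, and here charges are IAO charges and bond orders are Wiberg bond orders in the IAO basis, at B3LYP-D3(BJ)/def2-SVP. Partner A has given up 0.29 e of charge at the transition state, and partner B has taken up 0.29 e of charge at the transition state. Among the frontier orbitals of the separated molecules, the gap from the HOMO of partner B to the LUMO of partner A at B3LYP-D3(BJ)/def2-SVP, 9.0 eV, is larger than the gap from the HOMO of partner A to the LUMO of partner B at B3LYP-D3(BJ)/def2-SVP, 7.4 eV. The alkyne carbon that receives the hydrogen shows a charge of -0.22 e on C7 at the reactant end of the path and a charge of -0.40 e on C7 at the transition state. The migrating carbon shows a charge of -0.41 e on C2 at the reactant end of the path and a charge of -0.54 e on C2 at the transition state. For the two bonds that break and the two that form, the bond order of C1-C2 at the transition state, 0.33, is smaller than that of O9-H9, 0.72, and the bond order of H9-C7 at the transition state, 0.07, is smaller than that of C2-C5, 0.49. The two bonds that change their order appear as C1-O9 with a bond order of 1.20 at the transition state and C5-C7 with a bond order of 2.41. On the carbon side of the ring, C1-C2 stands at 67% of its change in bond order, and C2-C5 stands at 47% of its change in bond order. On the hydrogen side, O9-H9 stands at 17% of its change in bond order, and H9-C7 stands at 7% of its change in bond order. The forecast that the hydrogen transfer would be the more advanced migration does not hold: the methyl migration is further along. On average the four forming and breaking bonds stand at 34% of their change in bond order, and the four bonds show a synchronicity of 0.56 at the transition state. On the position of the saddle point along the path, the blind forecast that the transition state would be central does not hold: the saddle point is early.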